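I start with what is drawn. The dipole is `CC(C)(C)[N+:7](=[CH2:3])[O-:1]`. A tert-butyl group sits on N7, the middle atom. C3 is a methylene end, and O1 carries the negative charge. The alkene is `O=C(C(F)(F)F)[CH:8]=[CH2:2]`. C8 bears the trifluoroacetyl group, and C2 is a methylene end with no substituent.

I write one way of joining them: `CC(C)(C)[N+:7](=[CH2:3])[O-:1].O=C(C(F)(F)F)[CH:8]=[CH2:2]>>CC(C)(C)[N:7]1[CH2:3][CH2:2][C@H:8](C(=O)C(F)(F)F)[O:1]1`. Here C3-C2 and O1-C8 are the new bonds. The double bonds C3-N7 and C2-C8 each drop to a single bond. The ring that closes has five atoms.

So there is a fork. The dipole has two ends, and the alkene has two ends. Two bonds form either way. In one orientation C3 bonds to C2 and O1 bonds to C8, giving a product such as `CC(C)(C)[N:7]1[CH2:3][CH2:2][C@H:8](C(=O)C(F)(F)F)[O:1]1`. This orientation goes by the name substituted carbon at oxygen. In the other orientation C3 bonds to C8 and O1 bonds to C2, giving a product such as `CC(C)(C)N1C[C@H](C(=O)C(F)(F)F)CO1`. This one goes by the name substituted carbon at carbon. Each orientation comes in an endo and an exo form. In the endo form the trifluoroacetyl group points to the side of the dipole's middle atom, and in the exo form away from it. That makes four paths.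

What would someone expect from the structures alone? The forecaster reasoned that C2 would be the acceptor end of the alkene. It reasoned that bonding C3 to C2 would push electron density onto C8, where the carbonyl and the trifluoromethyl group could hold it. The forecaster expected that bonding C3 to C8 would leave the density on C2 with nothing to hold it. The forecaster thought that the ketone substituent would also be badly placed in those paths, next to the carbon beside N7. The forecaster judged that both substituted carbon at carbon paths would have the higher barriers. Within each pair the forecaster expected that the tert-butyl group would penalise endo and that exo would have the lower barrier.

Unless the sentence names something else, read every energy as electronic energy at ωB97M-V/def2-TZVP on geometries from B3LYP-D3(BJ)/def2-SVP in the gas phase and every barrier as measured from the separated molecules. The blind forecast that the barriers would rise in the order the exo substituted carbon at oxygen path, the endo substituted carbon at oxygen path, the exo substituted carbon at carbon path and the endo substituted carbon at carbon path does not hold: in rising order of the barrier in electronic energy above the separated molecules at ωB97M-V/def2-TZVP//B3LYP-D3(BJ)/def2-SVP in the gas phase: the endo substituted carbon at carbon path, -0.4 kcal/mol; the exo substituted carbon at carbon path, 1.9 kcal/mol, and the endo substituted carbon at oxygen path, 2.7 kcal/mol, about the same; the exo substituted carbon at oxygen path, 4.5 kcal/mol.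

I walk each path to its saddle point now. The bond orders are of Wiberg's kind, in the IAO basis, at B3LYP-D3(BJ)/def2-SVP.

I begin with the endo form that closes C3-C2 and O1-C8. It shows C3-C2 at 2.02 Å and O1-C8 at 2.43 Å at the transition state of the endo substituted carbon at oxygen path. In bond order, C3-C2 has made 48% of its change in bond order, and O1-C8 has made 17% of its change in bond order. At the transition state of the endo substituted carbon at oxygen path, O1-C8 is less advanced than C3-C2, and the transition state of the endo substituted carbon at oxygen path is early.

Its exo partner closes the same two bonds. The calculation has C3-C2 at 1.98 Å and O1-C8 at 2.42 Å at the transition state of the exo substituted carbon at oxygen path. As for progress, C3-C2 has made 49% of its change in bond order, while O1-C8 has made 21% of its change in bond order. At the transition state of the exo substituted carbon at oxygen path, C3-C2 is further along than O1-C8. The transition state of the exo substituted carbon at oxygen path is early.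

Now I switch orientation. C3 meets C8 here and O1 meets C2, and I take the exo form. The saddle point carries C3-C8 at 2.38 Å and O1-C2 at 1.80 Å at the transition state of the exo substituted carbon at carbon path. I check the bond orders: C3-C8 has made 28% of its change in bond order, and O1-C2 has made 56% of its change in bond order. At the transition state of the exo substituted carbon at carbon path, O1-C2 is further along than C3-C8. The transition state of the exo substituted carbon at carbon path is central.

The endo form of that orientation remains. Its optimised structure has C3-C8 at 2.44 Å and O1-C2 at 1.73 Å at the transition state of the endo substituted carbon at carbon path. On progress, C3-C8 has made 22% of its change in bond order, and O1-C2 has made 60% of its change in bond order. O1-C2 is further along than C3-C8 at the transition state of the endo substituted carbon at carbon path. The transition state of the endo substituted carbon at carbon path is central.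

I set the two forms of the second orientation side by side. The endo substituted carbon at carbon path is favoured over the exo substituted carbon at carbon path, of the paths computed, and the barrier in electronic energy above the separated molecules at ωB97M-V/def2-TZVP//B3LYP-D3(BJ)/def2-SVP in the gas phase of the exo substituted carbon at carbon path lies 2.3 kcal/mol above that of the endo substituted carbon at carbon path. The levels tried differ on the winner, and the verdict here stands at ωB97M-V/def2-TZVP. Across the four paths I record a range of 4.9 kcal/mol between the lowest and the highest value of the barrier in electronic energy above the separated molecules at ωB97M-V/def2-TZVP//B3LYP-D3(BJ)/def2-SVP in the gas phase in the series.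

I also look at the barriers on the level of the geometries. Here stand a barrier on the endo substituted carbon at oxygen path of -6.1 kcal/mol in electronic energy above the separated molecules at B3LYP-D3(BJ)/def2-SVP in the gas phase and a barrier on the exo substituted carbon at oxygen path of -2.5 kcal/mol in electronic energy above the separated molecules at B3LYP-D3(BJ)/def2-SVP in the gas phase. Then come a barrier on the exo substituted carbon at carbon path of -1.9 kcal/mol in electronic energy above the separated molecules at B3LYP-D3(BJ)/def2-SVP in the gas phase and a barrier on the endo substituted carbon at carbon path of -5.4 kcal/mol in electronic energy above the separated molecules at B3LYP-D3(BJ)/def2-SVP in the gas phase.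

Now the product side. In rising order of the reaction energy in electronic energy between the separate, relaxed molecules of the two sides at ωB97M-V/def2-TZVP//B3LYP-D3(BJ)/def2-SVP in the gas phase: the exo substituted carbon at oxygen path, -33.9 kcal/mol; the endo substituted carbon at oxygen path, -31.1 kcal/mol; the exo substituted carbon at carbon path, -29.9 kcal/mol, and the endo substituted carbon at carbon path, -29.6 kcal/mol, about the same.

Does the reaction energy go along with the barrier here?

Among the four paths, in every pair that differs in both, the lower barrier in electronic energy above the separated molecules at ωB97M-V/def2-TZVP//B3LYP-D3(BJ)/def2-SVP in the gas phase goes with the higher reaction energy between the separate, relaxed molecules of the two sides; in one further pair the barrier differs though the reaction energy does not.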